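`C[C:6](=O)[C@@:4]1(C)[CH:8]=[CH:2][C:7](c2ccccn2)=[CH:3]1>>C[C:6](=O)[C@H:3]1[C:4](C)=[CH:8][CH:2]=[C:7]1c1ccccn1`

`C[C:6](=O)[C@:4]1(C)[CH:8]=[CH:2][C:7](C(F)(F)F)=[CH:3]1>>C[C:6](=O)[C@@H:3]1[C:4](C)=[CH:8][CH:2]=[C:7]1C(F)(F)F`

Taken from left to right as drawn, each of the two reactions is a [1,5]-sigmatropic shift of an acyl group around a cyclopentadiene ring.

The 2-pyridyl member and the trifluoromethyl member share one frame: a five-membered carbon ring that carries an acetyl group, a methyl group and one other group. On the left-hand side of each reaction, C4 bears the methyl group and, through the carbonyl carbon C6, the acetyl group, while C3 is a ring carbon with one hydrogen. On the right-hand side, the acetyl group stands on C3, again through C6, and C4 bears the methyl group alone. For both members, the right-hand side has a C6-C3 bond that the left-hand side lacks, and the C6-C4 bond is gone. In the ring, C4-C8 rises to a double bond and C7-C2 rises to a double bond, while C3-C7 drops to a single bond and C2-C8 drops to a single bond.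

The one group that is changed stands on C7: a pyridine ring joined through its carbon next to nitrogen in the 2-pyridyl member, and a trifluoromethyl group in the trifluoromethyl member. C7 is an atom whose ring bonds change, and it is bonded directly to C3, the atom where C6-C3 forms. C7 lies two ring bonds from C4, through C3. On the left-hand side, the group stands on a ring carbon double-bonded to C3. On the right-hand side, it stands on a ring carbon double-bonded to C2, next to the C3 that bears the acetyl group.

The same structures, those optimised at B3LYP-D3(BJ)/def2-SVP, are used at both levels; either member's reaction energy is a difference between the reactant and the product, each at its lowest located minimum: right-hand side less left-hand side; what is compared throughout is the electronic reaction energy in the gas phase; two reaction energies within 1.0 kcal/mol of each other are too close to call; otherwise the more negative one is named as the lower.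

The 2-pyridyl member has a reaction energy of -5.9 kcal/mol at B3LYP/def2-SVP, the trifluoromethyl member one of -5.2 kcal/mol: too close to call, the difference being 0.7 kcal/mol.

The 2-pyridyl member's reaction energy at B3LYP-D3(BJ)/def2-SVP amounts to -6.7 kcal/mol, the trifluoromethyl member's to -5.2 kcal/mol; the difference comes to 1.5 kcal/mol, and the lower value belongs to the 2-pyridyl member.

The difference, the trifluoromethyl member's reaction energy less the 2-pyridyl member's, is itself a reaction energy: that of a formal exchange, the trifluoromethyl member's reaction run forwards and the 2-pyridyl member's run backwards.

The 2-pyridyl member's reaction energy shifts by -0.8 kcal/mol between B3LYP/def2-SVP and B3LYP-D3(BJ)/def2-SVP; the trifluoromethyl member's shifts by 0.0 kcal/mol; the difference between the two changes by 0.8 kcal/mol, from +0.7 kcal/mol to +1.5 kcal/mol.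

For this class the count runs over 155 pairs, which draw on 129 reactions: signs aside, the median is 0.9 kcal/mol for a reaction energy's shift and 0.3 kcal/mol for a difference's change, and 0.8 kcal/mol bounds the change in eight pairs out of ten; a lower member is named at B3LYP/def2-SVP in 77 pairs; at B3LYP-D3(BJ)/def2-SVP that member stays lower in 66, gives way in none, and the call is too close in 11; the pairs counted for the class include this pair.

If a pair is a new one of this class, take the difference at B3LYP-D3(BJ)/def2-SVP to be its value at B3LYP/def2-SVP: within 0.8 kcal/mol of that value eight times out of ten; the lower member stays the lower in 66 of 77 pairs that can be ranked; a difference changes by 0.3 kcal/mol in the median, a reaction energy on its own shifts by 0.9 kcal/mol: at least twice as much; agreement between the two settings is counted; the accuracy of either level is a separate matter.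

For this pair the rule is off by 0.8 kcal/mol, a miss within the 0.8 kcal/mol that covers eight pairs in ten; at B3LYP/def2-SVP no lower member can be named, while at B3LYP-D3(BJ)/def2-SVP the 2-pyridyl member lies lower.

How often such an estimate holds was counted on some computed cases of the class; for further cases it may hold less often.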